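Start with the drawing, `COC(=O)[c:9]1[cH:7][cH:5]o[cH:8]1.FC(F)C[CH:3]=[O:4]>>COC(=O)[C:9]1=[CH:7][C@H:5]2O[C@@H:8]1[O:4][C@H:3]2CC(F)F`, and look at what sits on the atoms that react. In the five-membered ring of the left-hand molecule, C5 and C8 each carry a hydrogen and each are bonded to the ring oxygen. C8 stands next to C9, and C9 bears the methyl ester group. C5 stands next to C7, which carries a hydrogen. And the partner? It is an aldehyde: O4 is double-bonded to C3, and C3 carries a hydrogen and a methylene group that ends in a difluoromethyl group.

Which bonds have to change? Two new bonds form, C5-C3 and C8-O4. C3-O4 drops to a single bond, and so do C5-C7 and C9-C8, while C7-C9 rises to a double bond. The step drawn here, read from left to right, is a hetero-Diels-Alder reaction of a diene with a heterodienophile.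

Where do the geometries come from? The saddle point and the minima on both sides were optimised at B3LYP-D3(BJ)/def2-SVP, and at the saddle point the reacting atoms form a ring of six atoms, with an endo shape. Every other level you meet here is a single point on those geometries. You now have two open questions. How high is the barrier, and how far does its number differ from level to level? And where does the product side lie against the reactants?

One convention comes ahead of any number: energies are given in electronic energy at B3LYP-D3(BJ)/def2-SVP in the gas phase and a barrier is counted from the separated molecules, unless something else is named. How high is the saddle point, then? The calculation gives a barrier of 22.3 kcal/mol at B3LYP-D3(BJ)/def2-SVP in the gas phase, in electronic energy, above the separated molecules. For the whole step, you get a reaction energy of 3.7 kcal/mol at B3LYP-D3(BJ)/def2-SVP in the gas phase, in electronic energy, between the separate, relaxed molecules of the two sides.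

Now take the first single point, on the same structures. It gives a barrier of 21.6 kcal/mol at M06-2X/6-31G(d)//B3LYP-D3(BJ)/def2-SVP in the gas phase, in electronic energy, above the separated molecules. The step itself comes out with a reaction energy of -3.5 kcal/mol at M06-2X/6-31G(d)//B3LYP-D3(BJ)/def2-SVP in the gas phase, in electronic energy, between the separate, relaxed molecules of the two sides. What is the shift against the geometry's own level? Going from B3LYP-D3(BJ)/def2-SVP to M06-2X/6-31G(d)//B3LYP-D3(BJ)/def2-SVP, in electronic energy in the gas phase, moves the barrier, counted from the separated molecules, by 0.7 kcal/mol: the two values count as about the same.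

One further level remains for you. Here the saddle point has a barrier of 20.3 kcal/mol at PBE0-D3(BJ)/def2-TZVP//B3LYP-D3(BJ)/def2-SVP in the gas phase, in electronic energy, above the separated molecules. The two sides of the step are separated by a reaction energy of -0.4 kcal/mol at PBE0-D3(BJ)/def2-TZVP//B3LYP-D3(BJ)/def2-SVP in the gas phase, in electronic energy, between the separate, relaxed molecules of the two sides. And the shift this time? Going from B3LYP-D3(BJ)/def2-SVP to PBE0-D3(BJ)/def2-TZVP//B3LYP-D3(BJ)/def2-SVP, in electronic energy in the gas phase, lowers the barrier, counted from the separated molecules, by 2.0 kcal/mol.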